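`CO[B:5](OC)[CH2:7]/[CH:4]=[CH:9]\C.FC(F)[CH:6]=[O:8]`

I start with what sits on the reacting atoms. B5 carries two methoxy groups and the methylene carbon C7. C7 is joined to C4, C4 is double-bonded to C9, and C9 bears a methyl group. On the other partner, C6 carries a difluoromethyl group and a hydrogen, and it is double-bonded to O8.

Here is the step as drawn: `CO[B:5](OC)[CH2:7]/[CH:4]=[CH:9]\C.FC(F)[CH:6]=[O:8]>>CO[B:5](OC)[O:8][C@H:6](C(F)F)[C@H:9](C)[CH:4]=[CH2:7]`.

The step drawn here, read from left to right, is an allylboration of an aldehyde.

Now I read off the changes. C9-C6 forms. B5-O8 forms. C7-B5 breaks. C4-C7 rises to a double bond. C9-C4 drops to a single bond, and so does O8-C6. That makes two bonds formed and one broken. At the transition state the reacting atoms form a ring of six atoms, in the chair shape.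

What should the structures lead me to expect? The forecaster expected the two methoxy groups to make boron a milder acid and raise the barrier. It reasoned that the two fluorines would make the aldehyde electron-poor and would largely compensate. The forecaster reasoned that B5-O8 would change before C7-B5, since the oxygen lone pair could reach boron with no bond breaking. It expected C7-B5 to break late in the allyl shift. The forecaster expected a long C9-C6 distance at the saddle point beside a firm B5-O8 bond. It concluded that the transition state would be central. It also concluded that the path would run in one concerted stage with no intermediate.

I fix my terms before I touch a number. What follows is electronic energy at B3LYP-D3(BJ)/def2-SVP in the gas phase wherever nothing else is named, with each barrier counted from the complex of the two partners. By bond order is meant the Wiberg bond order in the IAO basis, by charge the IAO charge.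

I keep my eye on three bonds: C9-C6, B5-O8 and C7-B5. At 41% of the stretch of the path in which the bonds change the electronic energy at B3LYP-D3(BJ)/def2-SVP in the gas phase is 8.0 kcal/mol above the complex of the two partners, with C9-C6 at 2.43 Å (bond order 0.22), B5-O8 at 1.69 Å (0.53), C7-B5 at 1.69 Å (0.76).

Where does the transition state lie? The transition state lies at 41% of the stretch of the path in which the bonds change.

How high is the climb? It comes out as a barrier of 10.5 kcal/mol in electronic energy above the complex of the two partners at ωB97M-V/def2-TZVP//B3LYP-D3(BJ)/def2-SVP in the gas phase. Beside it stands a barrier of 8.0 kcal/mol in electronic energy above the complex of the two partners at B3LYP-D3(BJ)/def2-SVP in the gas phase. The blind forecast of 10.0 kcal/mol for the barrier in electronic energy above the complex of the two partners at B3LYP-D3(BJ)/def2-SVP in the gas phase lies 2.0 kcal/mol over the calculated value and counts as a hit.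

I turn to the place of the saddle point. As for that place, the blind forecast that the transition state would be central does not hold: judged by how far the bond changes have come at the transition state, 30% on average (under 40% early, over 60% late), the transition state is early; the per cent of the stretch says where it lies on the way, which is another measure.

Do B5-O8 and C7-B5 change together or one after the other? The blind forecast that B5-O8 would change before C7-B5 along the path holds: along the path C7-B5 lags behind B5-O8. B5-O8 is half changed at 43% of the stretch of the path in which the bonds change. C7-B5 is half changed at 63% of that stretch.

How many stages does the path run in? The blind forecast that the path would run in one stage does not hold: the path runs in two stages through a single transition state, with no minimum between them.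

Then I return to the same three bonds, C9-C6, B5-O8 and C7-B5. At 98% of the stretch of the path in which the bonds change the electronic energy at B3LYP-D3(BJ)/def2-SVP in the gas phase is 26.8 kcal/mol below the complex of the two partners, with C9-C6 at 1.57 Å (bond order 0.93), B5-O8 at 1.39 Å (1.03), C7-B5 at 2.42 Å (0.10).

The point at 98% of that stretch is not the path's end: its energy stands 15.5 kcal/mol above the minimum at the product end of the path. The calculation gives a reaction energy of -42.3 kcal/mol in electronic energy between the minima at the two ends of the path at B3LYP-D3(BJ)/def2-SVP in the gas phase.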